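Notes to self on the ring closure of `C[C:3](=[CH2:2])[NH:7][N:8]=[O:9]` to `C[C-:3]1[CH2:2][O:9][N:8]=[NH+:7]1`.

Bond bookkeeping to start with. C2-O9 forms; it is the only new bond, and no bond of the drawn reactant is cut. C3-C2 drops to a single bond, and N8-O9 drops to a single bond as well. The remaining heavy-atom link, between N7 and N8, is drawn single in the open chain and double in the product. The methyl group on C3 and the hydrogen on N7 stay where they are.

Reading the product as drawn: O9 is now joined to C2, so the chain has closed on itself into a five-membered ring made of C3, C2, O9, N8 and N7. The reactant is drawn with no formal charges. The product is drawn with a negative charge on C3 and a positive charge on N7, right next to each other in the ring.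

Whole step, for reference: `C[C:3](=[CH2:2])[NH:7][N:8]=[O:9]>>C[C-:3]1[CH2:2][O:9][N:8]=[NH+:7]1`.

The saddle point and the two minima flanking it were optimised at B3LYP-D3(BJ)/def2-SVP. Every other level below is a single point on those structures, nothing reoptimised.

Questions I want answered. How high is the barrier for closing this ring? How much energy separates the charged ring from the open chain? And how far does each answer depend on the level that is named with it?

Convention before any number: energies are given in electronic energy at B3LYP-D3(BJ)/def2-SVP in the gas phase, unless something else is named, and a barrier is counted from the minimum at the reactant end of the path.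

At the geometry's own level the calculation gives a 41.5 kcal/mol barrier in electronic energy above the minimum at the reactant end of the path at B3LYP-D3(BJ)/def2-SVP in the gas phase. For the two minima I get a reaction energy in electronic energy between the minima at the two ends of the path at B3LYP-D3(BJ)/def2-SVP in the gas phase that comes to 26.1 kcal/mol.

Next, the same level with the dispersion term taken out. The closure then has a 41.4 kcal/mol barrier in electronic energy above the minimum at the reactant end of the path at B3LYP/def2-SVP//B3LYP-D3(BJ)/def2-SVP in the gas phase. Stated as a difference, at B3LYP-D3(BJ)/def2-SVP, in electronic energy, the D3(BJ) dispersion term moves the barrier, counted from the minimum at the reactant end of the path, by 0.1 kcal/mol, which counts as about the same. The two ends are separated by a reaction energy in electronic energy between the minima at the two ends of the path at B3LYP/def2-SVP//B3LYP-D3(BJ)/def2-SVP in the gas phase that comes to 25.8 kcal/mol.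

Now on to the two levels still open. The single points yield a 45.6 kcal/mol barrier in electronic energy above the minimum at the reactant end of the path at M06-2X/def2-TZVP//B3LYP-D3(BJ)/def2-SVP in the gas phase. Against the starting level, in electronic energy in the gas phase, the change from B3LYP-D3(BJ)/def2-SVP to M06-2X/def2-TZVP//B3LYP-D3(BJ)/def2-SVP raises the barrier, counted from the minimum at the reactant end of the path, by 4.1 kcal/mol. For ring versus chain there is a reaction energy in electronic energy between the minima at the two ends of the path at M06-2X/def2-TZVP//B3LYP-D3(BJ)/def2-SVP in the gas phase that comes to 26.2 kcal/mol.

The remaining level on my list has a 44.7 kcal/mol barrier in electronic energy above the minimum at the reactant end of the path at ωB97M-V/def2-TZVP//B3LYP-D3(BJ)/def2-SVP in the gas phase. Here, in electronic energy in the gas phase, the change from B3LYP-D3(BJ)/def2-SVP to ωB97M-V/def2-TZVP//B3LYP-D3(BJ)/def2-SVP raises the barrier, counted from the minimum at the reactant end of the path, by 3.2 kcal/mol. Ring versus chain comes out as a reaction energy in electronic energy between the minima at the two ends of the path at ωB97M-V/def2-TZVP//B3LYP-D3(BJ)/def2-SVP in the gas phase that comes to 26.9 kcal/mol.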